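`Clc1ccc(-[c:6]2nc[cH:2][n:5][n:8]2)cc1.CCO[C:3]#[CH:4]`

C6-C4 and C2-C3 have to be made and C6-N8 and N5-C2 have to be broken in `Clc1ccc(-[c:6]2nc[cH:2][n:5][n:8]2)cc1.CCO[C:3]#[CH:4]>>CCO[c:3]1[cH:2]cn[c:6](-c2ccc(Cl)cc2)[cH:4]1.[N:5]#[N:8]`. The step drawn here, read from left to right, is a Diels-Alder reaction of a triazine or pyridazine with an alkyne in which dinitrogen leaves in the same kinetic step. From the saddle point the path followed at this level leads down to the aromatic ring and dinitrogen and passes the bicyclic adduct's geometry without stopping at a minimum.

What does the ring partner offer at these atoms? `Clc1ccc(-[c:6]2nc[cH:2][n:5][n:8]2)cc1` is a six-membered ring of three nitrogen atoms and three carbon atoms. N5 and N8 are bonded to each other, N8 is bonded to C6, and N5 is bonded to C2. C6 stands between N8 and the third ring nitrogen, which carries no label, and it bears a para-chlorophenyl group. C2 bears a hydrogen and is bonded to the one unlabelled ring carbon, which bears a hydrogen too.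

What does the alkyne offer? `[CH:4]#[C:3]OCC` has a triple bond between C3 and C4. C3 bears an ethoxy group through its oxygen, and C4 bears a hydrogen.

What ring comes out? `CCO[c:3]1[cH:2]cn[c:6](-c2ccc(Cl)cc2)[cH:4]1` holds a new six-membered ring with a single nitrogen, a pyridine ring, in which C3 and C4 stand in place of N5 and N8. The new stretch of the ring runs C6, C4, C3, C2: the hydrogen-bearing C4 stands next to the carbon with the para-chlorophenyl group, and the ethoxy-bearing C3 stands next to C2.

Where do the two nitrogen atoms go? N5 and N8 leave the ring as `N#N`, a separate molecule with a triple bond between them.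

Counted from the separated molecules: electronic energies, gas phase, geometries from B3LYP-D3(BJ)/def2-SVP throughout. From B3LYP-D3(BJ)/def2-SVP to ωB97M-V/def2-TZVP this step's barrier goes from 19.5 kcal/mol to 22.0 kcal/mol: by +2.5 kcal/mol. The median move among 296 steps of its class computed alike is +4.1 kcal/mol; between +3.0 kcal/mol and +6.4 kcal/mol fall eight of ten moves: this step lies under the lower end of that span. The ωB97M-V/def2-TZVP barrier of a next step computed alike is estimated from its B3LYP-D3(BJ)/def2-SVP barrier by adding the class's median, and 2.3 kcal/mol is the allowance: for eight of ten or more of the counted steps the allowance was enough. Two distances for this step: 2.5 kcal/mol between its barriers at B3LYP-D3(BJ)/def2-SVP and at ωB97M-V/def2-TZVP as they stand, 1.6 kcal/mol once the median is added (23.6 kcal/mol): the latter is within the allowance; the allowance is the greater distance from the median to an end of the span, so a step past the end nearer the median may still lie within it. The 296 steps counted do not include this step.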